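`O=[C:1]=[C:3](Cl)Cl.COC(OC)[C:8]#[C:5]C`

C3 of the ketene `O=[C:1]=[C:3](Cl)Cl` carries two chlorine atoms and is double-bonded to C1, and C1 carries the oxygen. The alkyne `COC(OC)[C:8]#[C:5]C` has a methyl group on C5, and on C8 a carbon that bears two methoxy groups and one hydrogen. Which atoms join? The reaction as drawn settles that: `O=[C:1]=[C:3](Cl)Cl.COC(OC)[C:8]#[C:5]C>>COC(OC)[C:8]1=[C:5](C)[C:1](=O)[C:3]1(Cl)Cl`.

Two bonds form, C3-C8 and C1-C5. C3-C1 is drawn double on the left and single on the right, and C5-C8 is drawn triple on the left and double on the right. The product `COC(OC)C1=C(C)C(=O)C1(Cl)Cl` carries a four-membered ring. The step drawn here, read from left to right, is a [2+2] cycloaddition of a ketene with an alkyne to a cyclobutenone.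

How high is the saddle point between these two ends? An energy needs its terms stated first: unless the sentence names something else, read every energy as electronic energy at ωB97M-V/def2-TZVP on geometries from B3LYP-D3(BJ)/def2-SVP in the gas phase and every barrier as measured from the separated molecules. Read that way, the calculation arrives at a 15.1 kcal/mol barrier at ωB97M-V/def2-TZVP//B3LYP-D3(BJ)/def2-SVP in the gas phase, in electronic energy, above the separated molecules.

Is that the one height of this saddle point, or does the number move when the structures stay put and the energy is evaluated by another method? With the saddle point and the minima on both sides kept as optimised at B3LYP-D3(BJ)/def2-SVP, the barrier in electronic energy above the separated molecules in the gas phase comes to 7.9 kcal/mol at B3LYP-D3(BJ)/def2-SVP, 11.6 kcal/mol at B3LYP-D3(BJ)/def2-TZVP, 4.9 kcal/mol at PBE0-D3(BJ)/def2-SVP, 15.6 kcal/mol at ωB97X-D/def2-TZVP and 15.1 kcal/mol at ωB97M-V/def2-TZVP.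

How far does each of these stand from the level that produced the geometries? Going from B3LYP-D3(BJ)/def2-SVP to B3LYP-D3(BJ)/def2-TZVP//B3LYP-D3(BJ)/def2-SVP, in electronic energy in the gas phase, raises the barrier, counted from the separated molecules, by 3.7 kcal/mol. Then going from B3LYP-D3(BJ)/def2-SVP to PBE0-D3(BJ)/def2-SVP//B3LYP-D3(BJ)/def2-SVP, in electronic energy in the gas phase, lowers the barrier, counted from the separated molecules, by 3.0 kcal/mol. And going from B3LYP-D3(BJ)/def2-SVP to ωB97X-D/def2-TZVP//B3LYP-D3(BJ)/def2-SVP, in electronic energy in the gas phase, raises the barrier, counted from the separated molecules, by 7.7 kcal/mol.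

What happens to the barrier once a continuum medium surrounds the molecules? Two media are at hand, each in two models. For the first medium, at B3LYP-D3(BJ)/def2-SVP, in electronic energy, a conductor-like polarizable continuum model of acetonitrile in place of the gas phase lowers the barrier, counted from the separated molecules, by 1.7 kcal/mol. With its second model, at B3LYP-D3(BJ)/def2-SVP, in electronic energy, the SMD (solvation model based on density) continuum model of acetonitrile in place of the gas phase lowers the barrier, counted from the separated molecules, by 1.8 kcal/mol. For the other medium, at B3LYP-D3(BJ)/def2-SVP, in electronic energy, a conductor-like polarizable continuum model of toluene in place of the gas phase moves the barrier, counted from the separated molecules, by 0.8 kcal/mol: the two values count as about the same. With its second model, at B3LYP-D3(BJ)/def2-SVP, in electronic energy, the SMD (solvation model based on density) continuum model of toluene in place of the gas phase moves the barrier, counted from the separated molecules, by 0.5 kcal/mol: the two values count as about the same.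

Where does the step lead, once the ring has closed? The step has a reaction energy of -53.3 kcal/mol at B3LYP-D3(BJ)/def2-SVP in the gas phase, in electronic energy, between the minima at the two ends of the path. The calculation finds a reaction energy of -53.2 kcal/mol at ωB97M-V/def2-TZVP//B3LYP-D3(BJ)/def2-SVP in the gas phase, in electronic energy, between the minima at the two ends of the path.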